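Only one group differs between the two reactants. `C[C@H:6]1[CH2:7][CH:4]=[N:1]1` carries a methyl group on C6, and `Fc1ccc([C@@H:6]2[CH2:7][CH:4]=[N:1]2)cc1` carries a 4-fluorophenyl group on that same carbon. The rest is common to both: a four-membered ring of N1, C4, C7 and C6, with a double bond between C4 and N1.

Which bonds change? The labelled reaction of the methyl member is `C[C@H:6]1[CH2:7][CH:4]=[N:1]1>>C/[CH:6]=[N:1]\[CH:4]=[CH2:7]`, and that of the 4-fluorophenyl member is `Fc1ccc([C@@H:6]2[CH2:7][CH:4]=[N:1]2)cc1>>Fc1ccc(/[CH:6]=[N:1]\[CH:4]=[CH2:7])cc1`. C7-C6 breaks and the ring opens. N1-C6 rises to a double bond, C7-C4 rises to a double bond, and C4-N1 drops to a single bond. The varied group thus sits directly on a reacting atom: C6 loses its bond to C7.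

How high is the barrier in each member? Energies are given in electronic energy at ωB97M-V/def2-TZVP//B3LYP-D3(BJ)/def2-SVP in the gas phase, unless something else is named, and a barrier is counted from the reactant at its lowest located minimum. On that footing, the calculation shows that from the 4-fluorophenyl member to the methyl member the barrier in electronic energy above the reactant at its lowest located minimum at ωB97M-V/def2-TZVP//B3LYP-D3(BJ)/def2-SVP in the gas phase goes up by 1.4 kcal/mol, from 39.4 kcal/mol to 40.8 kcal/mol.

What does each transition state look like? The varied group stands on C6, and C7-C6 is the one bond that breaks. How long is that bond in each member? In the optimised structures, C7-C6 at the transition state of the 4-fluorophenyl member, 2.17 Å, and that bond at the transition state of the methyl member, 2.16 Å, are about the same.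

Where on the path does each transition state stand? Bond orders are Wiberg bond orders in the IAO basis, at B3LYP-D3(BJ)/def2-SVP. In the calculation, the transition state is central in both members.

Where does the step end? The open products are `[CH2:7]=[CH:4]/[N:1]=[CH:6]\C` and `[CH2:7]=[CH:4]/[N:1]=[CH:6]\c1ccc(F)cc1`, each with a double bond between N1 and C6 and another between C4 and C7. Between ring and open chain, the reaction energy in electronic energy between the separate, relaxed molecules of the two sides at ωB97M-V/def2-TZVP//B3LYP-D3(BJ)/def2-SVP in the gas phase for the 4-fluorophenyl member, -3.4 kcal/mol, and that for the methyl member, -2.4 kcal/mol, are about the same.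

The two barriers can also be read from the method used for the geometries, where the barrier in electronic energy above the reactant at its lowest located minimum at B3LYP-D3(BJ)/def2-SVP in the gas phase for the 4-fluorophenyl member, 34.7 kcal/mol, is lower than that for the methyl member, 37.5 kcal/mol.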